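What does a forecaster think first on seeing these structures? The step is drawn as `N#C[C:11]1=[C:4](C#N)[C@@:5]2(c3ccco3)[CH:9]=[CH:8][C@@H:10]1[CH2:3][CH2:1]2>>N#C[c:11]1[c:4](C#N)[c:5](-c2ccco2)[cH:9][cH:8][cH:10]1.[CH2:3]=[CH2:1]`. The forecaster reasoned that the two-carbon bridge of C3 and C1 would leave as ethylene, and that the six remaining ring carbons would become an arene.

The step drawn here, read from left to right, is a retro-Diels-Alder loss of an alkene from a bicyclooctadiene to an arene.

What has to be known next is which groups stand where. C5 carries the furyl group, C10 carries a hydrogen, and C11 and C4 each carry a cyano group. Both bonds that break, C5-C1 and C10-C3, run from a bridgehead into the two-carbon bridge.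

How long would each of these bonds be at the transition state? The forecaster reasoned that the furyl group could delocalize any developing partial radical or cationic character at C5. It expected C5-C1 to be the longer of the two at the transition state. It expected C10-C3 to stretch somewhat less, with only a hydrogen on C10.

And what would the climb cost? The forecaster argued that two strong single bonds would have to be stretched before the gain of the arene would be felt. It reasoned that the cyano and furyl groups should lower the barrier somewhat against an unsubstituted analogue.

Where on the path should the transition state stand? The forecaster reasoned that the gain of the arene would make the step strongly exothermic. It concluded that the transition state should be early.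

What does the calculation actually locate? The transition state has a single imaginary frequency of 573i cm-1, and the path runs in one stage.

Now the two bridge bonds, one at a time. They begin with a C5-C1 distance of 1.57 Å at the reactant end of the path and a C10-C3 distance of 1.57 Å. Then comes a C5-C1 distance of 2.20 Å at the transition state. The forecast of 2.32 Å for C5-C1 is 0.12 Å longer than the calculated value and counts as a hit. The partner bond has a C10-C3 distance of 1.99 Å. The forecast of 2.18 Å for C10-C3 is 0.19 Å longer than the calculated value. Set side by side, C10-C3 at the transition state, 1.99 Å, is shorter than C5-C1, 2.20 Å.

Which bond carries the motion across the top? C5-C1 makes up 31% of the stretching of the two breaking bonds in the imaginary mode, and C10-C3 makes up 69% of the stretching of the two breaking bonds in the imaginary mode.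

How high is that top? Any answer needs its convention stated: energies are given in electronic energy at ωB97M-V/def2-TZVP//B3LYP-D3(BJ)/def2-SVP in the gas phase, unless something else is named, and a barrier is counted from the reactant at its lowest located minimum. The height then comes out as a 34.0 kcal/mol barrier in electronic energy above the reactant at its lowest located minimum at ωB97M-V/def2-TZVP//B3LYP-D3(BJ)/def2-SVP in the gas phase. The blind forecast of 33.0 kcal/mol for the barrier in electronic energy above the reactant at its lowest located minimum at ωB97M-V/def2-TZVP//B3LYP-D3(BJ)/def2-SVP in the gas phase lies 1.0 kcal/mol under the calculated value and counts as a hit.

What separates the two ends of the step? The calculation places between them a reaction energy of 2.8 kcal/mol in electronic energy between the separate, relaxed molecules of the two sides at ωB97M-V/def2-TZVP//B3LYP-D3(BJ)/def2-SVP in the gas phase. At this level the forecast of a strongly exothermic step does not hold: the separate products lie higher than the forecaster expected.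

Lengths alone leave open how far the bonding has moved, and that needs a measure of its own: the bond orders are of Wiberg's kind, in the IAO basis and the charges are IAO charges, at B3LYP-D3(BJ)/def2-SVP. The two bonds that break have a bond order of 0.40 for C5-C1 at the transition state and a bond order of 0.53 for C10-C3. The bridge itself has a bond order of 1.40 for C3-C1. Around the ring, the bonds out of C5 have a bond order of 1.15 for C5-C4 and a bond order of 1.17 for C5-C9. Those out of C10 have a bond order of 1.15 for C11-C10 and a bond order of 1.17 for C10-C8. The two drawn double bonds of the ring have a bond order of 1.47 for C4-C11 and a bond order of 1.70 for C8-C9.

How far is that along the whole change? C5-C1 has covered 58% of the way to its product bond order, and C10-C3 has covered 45% of the way to its product bond order. The two breaking bonds have made 51% of their change in bond order on average. The blind forecast that the transition state would be early does not hold: the saddle point is central.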